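The bonds to be made and broken are read from the labelled drawing `[CH2:6]=[S+:2][O-:5].C1C[CH:8]=[CH:3]C1>>C1C[C@H:8]2[CH2:6][S:2][O:5][C@H:3]2C1`. The step drawn here, read from left to right, is a 1,3-dipolar cycloaddition of a sulfine (a thiocarbonyl oxide) to an alkene. The left side holds two molecules. In the sulfine, the methylene carbon C6 is doubly bonded to S2, which bears a formal positive charge and a single bond to O5, the site of a formal negative charge. The partner is cyclopentene, a five-membered carbocycle whose only double bond joins C8 and C3; each of these two carbons bears one hydrogen and one ring methylene group. New on the product side are C6-C8 and O5-C3. C6-S2 drops to a single bond, and C8-C3 drops to a single bond. The product is one bicyclic molecule: a five-membered ring of C8, C6, S2, O5 and C3, fused along C8-C3 to the carbocycle. S2 and O5 carry no formal charge there, and C8 and C3 are drawn as stereocentres. The geometries come from B3LYP-D3(BJ)/def2-SVP and stay the same at both levels; by reaction energy is meant the difference between the separate, relaxed molecules of the two sides; electronic energies in the gas phase are used throughout. At B3LYP-D3(BJ)/def2-SVP this step's reaction energy is -48.3 kcal/mol; at ωB97M-V/def2-TZVP it is -39.6 kcal/mol: the reaction energy shifts by +8.7 kcal/mol. Within the class, over 512 counted steps, the median shift is +8.1 kcal/mol and eight of ten fall between +6.5 kcal/mol and +9.6 kcal/mol; among those counted, this step lies inside that span. For a further step of this class, add 8.1 kcal/mol to the value at B3LYP-D3(BJ)/def2-SVP, and the result estimates that step's reaction energy at ωB97M-V/def2-TZVP, usually to within 1.6 kcal/mol, as far as that span reaches from the median; it is the shift's spread that the margin measures: how near either level comes to the true value is another matter. Worked on this step, -48.3 kcal/mol plus 8.1 kcal/mol makes -40.2 kcal/mol; the value computed at ωB97M-V/def2-TZVP is -39.6 kcal/mol, 0.6 kcal/mol away, inside the margin.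

How often such an estimate holds was counted on some computed cases of the class; for further cases it may hold less often.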